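`FC(F)(F)c1c[nH:4][c:2](=[O:6])cn1.[OH2:3]`

Student: What does one water molecule do to this ring, with its hydrogen on nitrogen and its oxygen outside the ring?

Tutor: Let us read the drawing atom by atom. The ring has six members, two of them nitrogen. N4 carries a hydrogen, H4. Its neighbour C2 carries the oxygen O6 by a double bond, and this oxygen stands outside the ring. H4 and O6 are therefore attached to two adjacent ring atoms. The other ring neighbour of N4 is a carbon with one hydrogen, and the next atom round carries the trifluoromethyl group. The other ring neighbour of C2 is also a carbon with one hydrogen, and that carbon is joined to the second ring nitrogen. The partner is water, with its oxygen O3 and one of its hydrogens, H3.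

Written out, the step is `FC(F)(F)c1c[nH:4][c:2](=[O:6])cn1.[OH2:3]>>FC(F)(F)c1c[n:4][c:2]([OH:6])cn1.[OH2:3]`.

The step drawn here, read from left to right, is a tautomerisation by a 1,3-proton shift over one relay molecule.

On the left, H4 is bonded to N4 and H3 to O3. On the right, the former H3 is bonded to O6 and the former H4 to O3. Two bonds form, H4-O3 and O6-H3, and two break, H4-N4 and O3-H3. C2-O6 drops to a single bond. O3 gives up H3 and takes H4, and the molecule on the right is again water.

Now for the numbers. For all that comes, the level here is B3LYP-D3(BJ)/ma-def2-SVP (with p functions on hydrogen) in a conductor-like polarizable continuum model of water and the kind of energy electronic energy, save where another is named; a barrier is measured from the complex of the two partners; the geometries were optimised in that medium too. By bond order is meant the Wiberg bond order in the IAO basis, by charge the IAO charge.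

Keep your eye on H4 and H3 and on the four bonds that hold them. Once 24% of the stretch of the path in which the bonds change lies behind, the electronic energy at B3LYP-D3(BJ)/ma-def2-SVP (with p functions on hydrogen) in a conductor-like polarizable continuum model of water has come to 4.1 kcal/mol above the complex of the two partners; H4-O3 measures 1.60 Å (bond order 0.14), O6-H3 measures 1.61 Å (0.15), H4-N4 measures 1.05 Å (0.73), O3-H3 measures 0.99 Å (0.72).

Where does the transition state lie? The transition state lies at 51% of the stretch of the path in which the bonds change.

How high is it? The calculation gives a barrier of 14.4 kcal/mol at B3LYP-D3(BJ)/ma-def2-SVP (with p functions on hydrogen) in a conductor-like polarizable continuum model of water, in electronic energy, above the complex of the two partners. A second calculation gives a barrier of 15.6 kcal/mol at ωB97M-V/def2-TZVP//B3LYP-D3(BJ)/ma-def2-SVP (with p functions on hydrogen) in a conductor-like polarizable continuum model of water, in electronic energy, above the complex of the two partners.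

How far have the four bonds come at that point? The four forming and breaking bonds have made 48% of their change in bond order at the transition state, on average: by that measure (under 40% early, over 60% late) it is central; where it lies on the way, in per cent of the stretch, is another measure.

Do the bonds around H4 change together, and those around H3, or does one follow the other? Along the path H4-O3 and H4-N4 change together, and along the path O6-H3 and O3-H3 change together. Along the path the bonds change in one stage.

And how do the two breaking bonds, H4-N4 and O3-H3, compare at the transition state? At the transition state, O3-H3 is less advanced than H4-N4.

Now turn to O6 and O3, the two oxygens that take up H3 and H4. Once 97% of the stretch of the path in which the bonds change lies behind, the electronic energy at B3LYP-D3(BJ)/ma-def2-SVP (with p functions on hydrogen) in a conductor-like polarizable continuum model of water has come to 5.1 kcal/mol above the complex of the two partners; H4-O3 measures 0.99 Å (bond order 0.73), O6-H3 measures 1.01 Å (0.69), H4-N4 measures 1.78 Å (0.13), O3-H3 measures 1.62 Å (0.17).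

For the step as a whole, the calculation finds a 4.2 kcal/mol reaction energy at B3LYP-D3(BJ)/ma-def2-SVP (with p functions on hydrogen) in a conductor-like polarizable continuum model of water, in electronic energy, between the minima at the two ends of the path.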